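Question: how high is the barrier of the boat-shaped rearrangement of `[CH2:8]=[C:2](OC)[O:9][CH2:3][C:4](=[CH2:5])c1ccoc1` to `C=C(CCC(=O)OC)c1ccoc1`, and what does that number depend on?

Read the structures as drawn. C2 carries a methoxy group, the methylene C8 and the oxygen O9. O9 is joined to the methylene C3, and C3 to C4, which bears a furyl ring and the methylene C5. In the step C8-C5 forms and O9-C3 breaks. C2-O9 rises to a double bond and C3-C4 rises to a double bond, while C8-C2 drops to a single bond and C4-C5 drops to a single bond. The reacting atoms make a ring of six at the transition state, in a boat shape.

The forecaster reasoned that the methoxy group on C2 would ease the shift relative to an unsubstituted system. It reasoned that the boat shape should cost extra energy against a chair. The forecaster expected the new ester carbonyl to make the step release more energy than the parent rearrangement would. The furyl ring was expected to change the reaction energy hardly at all, since the forecaster thought that it stays conjugated with a double bond at C4 on both sides.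

Now the convention: energies are given in electronic energy at ωB97M-V/def2-TZVP//B3LYP-D3(BJ)/def2-SVP in the gas phase, unless something else is named, and a barrier is counted from the reactant at its lowest located minimum. The climb to the saddle point comes out as a 27.5 kcal/mol barrier in electronic energy above the reactant at its lowest located minimum at ωB97M-V/def2-TZVP//B3LYP-D3(BJ)/def2-SVP in the gas phase. On this height, the blind forecast of 32.0 kcal/mol for the barrier in electronic energy above the reactant at its lowest located minimum at ωB97M-V/def2-TZVP//B3LYP-D3(BJ)/def2-SVP in the gas phase lies 4.5 kcal/mol over the calculated value. Across the whole step the calculation gives a reaction energy in electronic energy between the separate, relaxed molecules of the two sides at ωB97M-V/def2-TZVP//B3LYP-D3(BJ)/def2-SVP in the gas phase that comes to -36.8 kcal/mol. The blind forecast of -27.0 kcal/mol for the reaction energy in electronic energy between the separate, relaxed molecules of the two sides at ωB97M-V/def2-TZVP//B3LYP-D3(BJ)/def2-SVP in the gas phase lies 9.8 kcal/mol over the calculated value.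

The starting point of the count can be moved to the end of the path itself, and then one finds a 26.2 kcal/mol barrier in electronic energy above the minimum at the reactant end of the path at ωB97M-V/def2-TZVP//B3LYP-D3(BJ)/def2-SVP in the gas phase. The level can be varied as well: with the saddle point and the minima on both sides kept as optimised at B3LYP-D3(BJ)/def2-SVP, the barrier in electronic energy above the reactant at its lowest located minimum in the gas phase comes to 22.3 kcal/mol at B3LYP-D3(BJ)/def2-SVP, 26.2 kcal/mol at ωB97X-D/6-311+G(d,p), 27.4 kcal/mol at ωB97X-D/def2-TZVP and 27.5 kcal/mol at ωB97M-V/def2-TZVP. Against the geometry's own level, in electronic energy in the gas phase, the change from B3LYP-D3(BJ)/def2-SVP to ωB97X-D/6-311+G(d,p)//B3LYP-D3(BJ)/def2-SVP raises the barrier, counted from the reactant at its lowest located minimum, by 3.9 kcal/mol. With the other basis set of that functional, in electronic energy in the gas phase, the change from B3LYP-D3(BJ)/def2-SVP to ωB97X-D/def2-TZVP//B3LYP-D3(BJ)/def2-SVP raises the barrier, counted from the reactant at its lowest located minimum, by 5.1 kcal/mol.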